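In `O=C(c1ccc([C:8]#[N+:1][S-:2])cc1)C(F)(F)F.[CH:3]#[CH:7]>>O=C(c1ccc(-[c:8]2[n:1][s:2][cH:7][cH:3]2)cc1)C(F)(F)F`, the bonds to make are C8-C3 and S2-C7, and the bonds that give way are the triple bonds C8-N1 and C3-C7. The step drawn here, read from left to right, is a 1,3-dipolar cycloaddition of a nitrile sulfide to an alkyne.

The left side holds two molecules. One is a nitrile sulfide built on a benzene ring: C8 is triply bonded to N1, and N1 carries S2 at the end of the chain. As drawn, N1 bears a formal plus charge and S2 a formal minus charge. C8 is attached to the benzene ring, and the para position of that ring holds a trifluoroacetyl group, a ketone carbonyl with a trifluoromethyl group on it. The other molecule is acetylene, with C3 and C7 joined by a triple bond and one hydrogen on each. The two ends of acetylene are alike as drawn, so either carbon can be the one that meets C8 and the product is the same molecule.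

The right side holds one molecule, a neutral isothiazole with the same aryl group attached, and its five-membered ring is new. S2, the end of a chain on the left, is a ring atom on the right, with its new bond to C7. C8-N1 and C3-C7 are drawn as ring bonds of the isothiazole, triple no longer. The formal charges at N1 and S2 are gone on the right.

Throughout this class two molecules become one; both reaction energies are taken between the separate, relaxed molecules of the two sides, the reactant side's energy being taken off the product side's; a single level serves throughout, B3LYP-D3(BJ)/def2-SVP in the gas phase, for geometries and harmonic frequencies too. In electronic energy the reaction energy is -83.9 kcal/mol, with zero-point energy -78.9 kcal/mol: this step's correction comes to +5.0 kcal/mol. Zero-point energy is what vibrations hold even at absolute zero; where two molecules join, part of their translation and rotation turns into new vibrations, which add to the product side's zero-point energy. Across all classes, over 22,029 computed steps in which two molecules become one (none larger than 28 non-hydrogen atoms), the median of the corrections is +4.5 kcal/mol and four in five fall between +3.4 kcal/mol and +5.6 kcal/mol; for a similar step of a class not counted here: add 4.5 kcal/mol to its electronic reaction energy; margin 1.1 kcal/mol. That count is mostly of cycloadditions, though, and a whole class of any kind can lie outside its margin. Narrowed to this class (396 counted steps) the median correction is +4.1 kcal/mol and four in five fall between +3.6 kcal/mol and +4.8 kcal/mol; this step lies over that range. With the class known, add 4.1 kcal/mol to a further step's electronic reaction energy to get the one with zero-point energy, with a margin of 0.7 kcal/mol, that range's farthest reach from its median; neither margin says how accurate a reaction energy is at this level: each measures the spread of the correction. On this step the coarser rule gives -79.4 kcal/mol against -78.9 kcal/mol computed: 0.5 kcal/mol apart, inside the coarser rule's margin of 1.1 kcal/mol. The class's rule yields -83.9 kcal/mol plus 4.1 kcal/mol, that is -79.8 kcal/mol, and leaves 0.9 kcal/mol to the computed -78.9 kcal/mol: outside the class's margin of 0.7 kcal/mol; of the two the rule by the count of molecules lands nearer.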